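`CS[C:7]([O:1][CH2:5][CH:6]=[C:4](C)C)=[S:2]`

The first thought on seeing the two structures would be to compare what each end of the step carries at C7. Drawn with labels, the ends are `CS[C:7]([O:1][CH2:5][CH:6]=[C:4](C)C)=[S:2]>>CS[C:7](=[O:1])[S:2][C:4](C)(C)[CH:6]=[CH2:5]`. As drawn, from left to right, this step is a concerted [3,3] rearrangement of an O-allylic thiono compound to the S-allylic thiolo compound. On the left, C7 bears a methylthio group, a double bond to S2 and a single bond to O1, and O1 carries the chain C5, C6, C4, with C6 joined to C4 by a double bond and two methyl groups on C4. On the right, C7 bears the same methylthio group, a double bond to O1 and a single bond to S2, while S2 is joined to C4 and a terminal double bond links C5 and C6. S2-C4 forms and O1-C5 breaks in the same step. C7-O1 rises to a double bond and S2-C7 drops to a single bond, while C5-C6 rises to a double bond and C6-C4 drops to a single bond. The reacting atoms form a ring of six atoms, S2, C7, O1, C5, C6 and C4, and the shape of this ring at the transition state is a boat.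

The forecaster reasoned that the step would run strongly downhill because a carbon-oxygen double bond should stabilize far more than a carbon-sulfur double bond. The forecaster inferred that such a step should reach its transition state early, with a structure close to the reactant. The breaking bond should then be only moderately stretched, and the forming bond should still be long. The forecaster argued that the tertiary carbon C4 would favour a loose transition state with a long forming bond. It reasoned that the breaking bond would be correspondingly advanced. The forecaster thought that the large sulfur atom and its long bonds would put S2-C4 at a clearly greater distance than O1-C5. The forecaster expected the boat to lie above a chair alternative because the methyl groups on C4 would sit close to the methylthio group on C7. That penalty should add to the barrier.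

The height of the step comes first; what follows is electronic energy with zero-point energy at ωB97X-D/def2-SVP on geometries from B3LYP-D3(BJ)/def2-SVP in the gas phase wherever nothing else is named, with each barrier counted from the minimum at the reactant end of the path. For the step as drawn, the calculation gives a 29.6 kcal/mol barrier in electronic energy with zero-point energy above the minimum at the reactant end of the path at ωB97X-D/def2-SVP//B3LYP-D3(BJ)/def2-SVP in the gas phase. The blind forecast of 27.0 kcal/mol for the barrier in electronic energy with zero-point energy above the minimum at the reactant end of the path at ωB97X-D/def2-SVP//B3LYP-D3(BJ)/def2-SVP in the gas phase came out 2.6 kcal/mol too low.

The geometry of the two drawn bonds comes next. The reactant has O1-C5 measuring 1.45 Å at the reactant end of the path. The optimised saddle structure has O1-C5 measuring 1.98 Å at the transition state. For this breaking bond, the forecast of 2.08 Å for O1-C5 came out 0.10 Å too long, which counts as a hit. The forming partner appears as S2-C4 measuring 2.71 Å. The forecast of 2.55 Å for S2-C4 came out 0.16 Å too short. The finished product has S2-C4 measuring 1.89 Å at the product end of the path.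

How far each bond has moved is the next question; by bond order is meant the Wiberg bond order in the IAO basis, by charge the IAO charge, at B3LYP-D3(BJ)/def2-SVP. The bonds that break and form show O1-C5 with a bond order of 0.36 at the transition state and S2-C4 with a bond order of 0.21. Around the ring, the calculation sets C7-O1 with a bond order of 1.46 beside S2-C7 with a bond order of 1.37. Along the allylic chain, it has C5-C6 with a bond order of 1.41 beside C6-C4 with a bond order of 1.47. At the oxygen, the two points carry -0.30 e on O1 at the reactant end of the path and -0.40 e on O1 at the transition state. At the substituted carbon, the same two points carry 0.06 e on C4 at the reactant end of the path and 0.16 e on C4 at the transition state. The path has a single stage. S2-C4 has covered 23% of the way to its product bond order at the transition state, and O1-C5 has covered 59% of the way to its product bond order. At the transition state, S2-C4 is less advanced than O1-C5. On average the two forming and breaking bonds stand at 41% of their change in bond order at the transition state. The blind forecast that the transition state would be early does not hold: this is a central transition state.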